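I read the groups off the drawing: `CC(=O)[C:6](C)=[N+:3]=[N-:4].C[C:7]#[C:8]C1CCC1>>CC(=O)[C@:6]1(C)[N:3]=[N:4][C:8](C2CCC2)=[C:7]1C`. C6 is the carbon end of the diazo unit, and it carries a methyl group and an acetyl group. N3 stands next to C6, and N4 is the terminal nitrogen. C7 carries a methyl group. C8 carries a cyclobutyl group. C7 and C8 share the triple bond.

Two bonds must form: C6-C7 and N4-C8. C6-N3 drops to a single bond. C7-C8 drops to a double bond. The new ring has five atoms: C6, N3, N4, C8 and C7.

As drawn, from left to right, this step is a 1,3-dipolar cycloaddition of a diazo compound to an alkyne.

I hold a blind forecast up to these structures. The forecaster reasoned that the acetyl group would stabilize the dipole and make it a poorer donor. The forecaster reasoned that the alkyne would have only alkyl groups and no activation. It expected a weak donor-acceptor interaction. It thought the substituents at both new bonds would raise the barrier further. The forecaster concluded that the path would be slow.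

The forecaster expected the two new sigma bonds to release a great deal of energy. It thought the lost conjugation of the acetyl group and the new quaternary centre would keep that release moderate.

Now I need an energy. The level is ωB97M-V/def2-TZVP//B3LYP-D3(BJ)/def2-SVP in the gas phase, the energies are given in electronic energy and a barrier is counted from the separated molecules, unless something else is named. The step carries a barrier of 17.8 kcal/mol in electronic energy above the separated molecules at ωB97M-V/def2-TZVP//B3LYP-D3(BJ)/def2-SVP in the gas phase. The blind forecast of 27.0 kcal/mol for the barrier in electronic energy above the separated molecules at ωB97M-V/def2-TZVP//B3LYP-D3(BJ)/def2-SVP in the gas phase came out 9.2 kcal/mol too high.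

I go through the kinds of energy one at a time. Zero-point energy is my first stop. There the calculation has a barrier of 18.8 kcal/mol in electronic energy with zero-point energy above the separated molecules at ωB97M-V/def2-TZVP//B3LYP-D3(BJ)/def2-SVP in the gas phase. Enthalpy is my second stop, with a barrier of 18.2 kcal/mol in enthalpy above the separated molecules at ωB97M-V/def2-TZVP//B3LYP-D3(BJ)/def2-SVP in the gas phase. Free energy is my third, and I note a barrier of 33.1 kcal/mol in free energy (harmonic, 1 atm) above the separated molecules at ωB97M-V/def2-TZVP//B3LYP-D3(BJ)/def2-SVP in the gas phase.

In Grimme's treatment each vibration's entropy lies between that of a harmonic oscillator and that of a free rotor, the softer vibrations lying closer to the rotor, while zero-point energy and enthalpy stay harmonic. That treatment yields a barrier of 33.2 kcal/mol in free energy (low modes after Grimme, 1 atm) above the separated molecules at ωB97M-V/def2-TZVP//B3LYP-D3(BJ)/def2-SVP in the gas phase.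

I switch the standard state and reach a barrier of 31.3 kcal/mol in free energy (low modes after Grimme, 1 M) above the separated molecules at ωB97M-V/def2-TZVP//B3LYP-D3(BJ)/def2-SVP in the gas phase. The harmonic treatment has its counterpart in a barrier of 31.2 kcal/mol in free energy (harmonic, 1 M) above the separated molecules at ωB97M-V/def2-TZVP//B3LYP-D3(BJ)/def2-SVP in the gas phase.

Now the starting point. The two partners also form a complex, and that gives me a second zero. From it I write down a barrier of 24.4 kcal/mol in electronic energy above the complex of the two partners at ωB97M-V/def2-TZVP//B3LYP-D3(BJ)/def2-SVP in the gas phase. Counted from the complex of the two partners the barrier in electronic energy at B3LYP-D3(BJ)/def2-SVP in the gas phase is 8.9 kcal/mol higher than counted from the separated molecules. One caution: in a basis of this size each partner borrows the other's basis functions once the two are close, which lowers the complex and the transition state by a few kcal/mol against the separated molecules (basis-set superposition).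

Where does the step lead? The path ends with a -43.0 kcal/mol reaction energy in electronic energy between the minima at the two ends of the path at ωB97M-V/def2-TZVP//B3LYP-D3(BJ)/def2-SVP in the gas phase. It also carries a -36.6 kcal/mol reaction energy in electronic energy between the minima at the two ends of the path at B3LYP-D3(BJ)/def2-SVP in the gas phase. I also write down a -51.1 kcal/mol reaction energy in electronic energy between the separate, relaxed molecules of the two sides at ωB97M-V/def2-TZVP//B3LYP-D3(BJ)/def2-SVP in the gas phase. The blind forecast of -30.0 kcal/mol for the reaction energy in electronic energy between the separate, relaxed molecules of the two sides at ωB97M-V/def2-TZVP//B3LYP-D3(BJ)/def2-SVP in the gas phase came out 21.1 kcal/mol too high.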